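If one saddle point can carry several barriers, which number is "the barrier" of this step?

Good question, and the drawing is the place to begin: `c1c[n:8][c:2]([N:3]=[N+:4]=[N-:1])cc1C1OCCO1>>c1c[n:8]2[n:1][n:4][n:3][c:2]2cc1C1OCCO1`. The molecule on the left has a six-membered ring that holds one nitrogen atom. On that ring, C2 carries the azide chain, with N3, N4 and N1 in a row, and the ring nitrogen N8 stands directly beside C2. In the chain, N4 bears the formal positive charge and N1 the formal negative charge. A further substituent, a five-membered ring with two oxygen atoms, stands on another ring carbon and carries none of the labels. On the right, N8 is bonded to N1, so a new ring closes through N1, N4, N3 and C2, and it shares the edge between N8 and C2 with the old ring. N8-N1 is the one bond that forms. The formal charges of the chain are gone on the right.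

As drawn, from left to right, this step is an azide-tetrazole ring closure.

Three things are open. From which point on the path is the climb counted? What becomes of the number when the same geometries go to other levels of theory? And where does the step end in energy?

A barrier needs its conventions stated before it means anything. Energies are given in electronic energy at ωB97M-V/def2-TZVP//B3LYP-D3(BJ)/def2-SVP in the gas phase, unless something else is named, and a barrier is counted from the reactant at its lowest located minimum. The closure of the new ring faces a barrier in electronic energy above the reactant at its lowest located minimum at ωB97M-V/def2-TZVP//B3LYP-D3(BJ)/def2-SVP in the gas phase that comes to 20.0 kcal/mol.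

Here one molecule reacts alone. The reactant end of the path still has its own minimum, and that is a starting point in its own right. Counting from there, the calculation has a barrier in electronic energy above the minimum at the reactant end of the path at ωB97M-V/def2-TZVP//B3LYP-D3(BJ)/def2-SVP in the gas phase that comes to 20.0 kcal/mol.

Now hold the geometries fixed and vary only the level. The barrier in electronic energy above the reactant at its lowest located minimum in the gas phase, always with the saddle point and the minima on both sides as optimised at B3LYP-D3(BJ)/def2-SVP, comes to 20.4 kcal/mol at B3LYP-D3(BJ)/def2-SVP, 18.3 kcal/mol at B3LYP/6-31G(d), 23.4 kcal/mol at M06-2X/def2-TZVP, 21.7 kcal/mol at ωB97X-D/def2-TZVP and 20.0 kcal/mol at ωB97M-V/def2-TZVP. Each of these can be set beside the level that made the geometries. Taking them in turn, in electronic energy in the gas phase, the change from B3LYP-D3(BJ)/def2-SVP to B3LYP/6-31G(d)//B3LYP-D3(BJ)/def2-SVP lowers the barrier, counted from the reactant at its lowest located minimum, by 2.1 kcal/mol. Next, in electronic energy in the gas phase, the change from B3LYP-D3(BJ)/def2-SVP to M06-2X/def2-TZVP//B3LYP-D3(BJ)/def2-SVP raises the barrier, counted from the reactant at its lowest located minimum, by 3.0 kcal/mol. Then, in electronic energy in the gas phase, the change from B3LYP-D3(BJ)/def2-SVP to ωB97X-D/def2-TZVP//B3LYP-D3(BJ)/def2-SVP raises the barrier, counted from the reactant at its lowest located minimum, by 1.3 kcal/mol.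

Last, where does the step lead? The step shows a 0.7 kcal/mol reaction energy in electronic energy between the minima at the two ends of the path at B3LYP-D3(BJ)/def2-SVP in the gas phase. It also shows a -5.0 kcal/mol reaction energy in electronic energy between the minima at the two ends of the path at ωB97M-V/def2-TZVP//B3LYP-D3(BJ)/def2-SVP in the gas phase.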